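`F[C:1]F.F[C:2]1=[CH:9]CCCC1`

One group is changed and nothing else. The ring alkene carbon C2 bears a fluorine atom in the fluoro member, `F[C:2]1=[CH:9]CCCC1`, and a difluoromethyl group in the difluoromethyl member, `FC(F)[C:2]1=[CH:9]CCCC1`. Both alkenes meet the same carbene, `F[C:1]F`, and the fluoro reaction as drawn is `F[C:1]F.F[C:2]1=[CH:9]CCCC1>>F[C:1]1(F)[C@:2]2(F)CCCC[C@H:9]12`.

Two bonds form, C1-C2 and C1-C9, both from the carbene carbon C1 to the two ends of the ring double bond, and C2-C9 drops to a single bond. The varied group sits directly on C2, an atom that gains a bond. C9, the other alkene carbon, carries a hydrogen in both members. What does the change do to the barrier? And does it reach both new bonds at the transition state, or one of them?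

Start with the barrier. What follows is electronic energy at ωB97M-V/def2-TZVP on geometries from B3LYP-D3(BJ)/def2-SVP in the gas phase, with each barrier counted from the separated molecules, wherever nothing else is named. In the calculation, from the fluoro member to the difluoromethyl member the barrier in electronic energy above the separated molecules at ωB97M-V/def2-TZVP//B3LYP-D3(BJ)/def2-SVP in the gas phase goes up by 4.8 kcal/mol, from 6.7 kcal/mol to 11.5 kcal/mol.

Now the transition states, one bond at a time. The group stands on C2. The bond to take up now is C1-C2, the one that closes at the changed carbon. What length does it have in each member? In the optimised structures, C1-C2 at the transition state of the difluoromethyl member, 2.48 Å, is shorter than that bond at the transition state of the fluoro member, 2.53 Å.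

How far has that bond come? Bond orders are Wiberg bond orders in the IAO basis, at B3LYP-D3(BJ)/def2-SVP. On this count, the share of its change in bond order that C1-C2 has made at the transition state of the fluoro member, 30%, is smaller than that at the transition state of the difluoromethyl member, 36%.

Then the other new bond, C1-C9, at the carbon that carries the hydrogen. Does it respond to the change at C2? The two members are about the same in the C1-C9 distance and the share of its change in bond order that C1-C9 has made, all at the transition state.

How do the two bonds stand within each member? C1-C2 at the transition state of the fluoro member, 2.53 Å, is longer than C1-C9, 1.95 Å, and C1-C9 is further along than C1-C2 at the transition state of the fluoro member. Turning to the difluoromethyl member, C1-C9 at the transition state of the difluoromethyl member, 1.93 Å, is shorter than C1-C2, 2.48 Å.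

Where does each step end? The fluoro product is `F[C:1]1(F)[C@:2]2(F)CCCC[C@H:9]12` and the difluoromethyl product is `FC(F)[C@:2]12CCCC[C@H:9]1[C:1]2(F)F`, each with a three-membered ring fused to a six-membered ring. As computed, the reaction energy in electronic energy between the separate, relaxed molecules of the two sides at ωB97M-V/def2-TZVP//B3LYP-D3(BJ)/def2-SVP in the gas phase for the difluoromethyl member, -47.5 kcal/mol, is lower than that for the fluoro member, -42.5 kcal/mol.

How does the barrier look with the method that supplied the geometries? The barrier in electronic energy above the separated molecules at B3LYP-D3(BJ)/def2-SVP in the gas phase for the difluoromethyl member, 2.7 kcal/mol, is higher than that for the fluoro member, -1.1 kcal/mol.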